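`CC(=O)c1ccc([C@@H:5]([CH3:8])[O:1][CH:9]=[O:4])cc1>>CC(=O)c1ccc([CH:5]=[CH2:8])cc1.[O:1]=[CH:9][OH:4]`

`COc1cccc([C@@H:5]([CH3:8])[O:1][CH:9]=[O:4])c1>>COc1cccc([CH:5]=[CH2:8])c1.[O:1]=[CH:9][OH:4]`

As drawn, from left to right, either reaction is an ester pyrolysis (syn elimination of an acid from a carboxylic or carbonic ester).

The one change between the two structures is the aryl group on C5: the 4-acetylphenyl member has a phenyl ring with an acetyl group para to the ring carbon bonded to C5, and the 3-methoxyphenyl member has a phenyl ring with a methoxy group meta to that carbon. Each molecule is a formate ester of a secondary benzylic alcohol. C5 carries the ring, one hydrogen, the methyl carbon C8 and the ester oxygen O1; O1 is bonded to the formyl carbon C9, which also carries the carbonyl oxygen O4. H8 is one of the hydrogens on C8. The same bonds change in both members: H8-O4 forms, H8-C8 breaks and C5-O1 breaks. C8-C5 rises to a double bond, O1-C9 rises to a double bond, and C9-O4 drops to a single bond. C5, C8, H8, O4, C9 and O1 form a ring of six atoms at the transition state. The changed aryl group is bonded directly to C5, an atom whose bond to O1 breaks; the acetyl or methoxy group stands further off, on the ring, and none of its bonds changes as drawn. The products are formic acid, made up of O1, C9, O4 and H8, and a styrene that keeps the ring of its member.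

No lower barrier is named where the two lie within 1.0 kcal/mol; the two barriers have the same kind of zero: the reactant at its lowest located minimum; the numbers compared are electronic energies at B3LYP-D3(BJ)/def2-SVP; both media use one set of geometries, optimised in the gas phase.

For the 4-acetylphenyl member the barrier in the gas phase is 43.8 kcal/mol, for the 3-methoxyphenyl member it is 42.8 kcal/mol: 1.0 kcal/mol apart, and so too close to call.

In a conductor-like polarizable continuum model of acetonitrile one finds a barrier of 42.4 kcal/mol for the 4-acetylphenyl member and of 40.3 kcal/mol for the 3-methoxyphenyl member; between the two lies a gap of 2.1 kcal/mol, the 3-methoxyphenyl member being the lower.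

The 4-acetylphenyl member's barrier moves by -1.4 kcal/mol from the gas phase to the conductor-like model of acetonitrile, the 3-methoxyphenyl member's by -2.5 kcal/mol; the 3-methoxyphenyl member's barrier less the 4-acetylphenyl member's makes a gap of -1.0 kcal/mol before the change and of -2.1 kcal/mol after, a move of 1.1 kcal/mol.

Among 157 counted pairs that 169 reactions of the class form, a gap moves by 0.6 kcal/mol in the median where a barrier moves by 0.6 kcal/mol (sizes alone), and by 1.4 kcal/mol or less in eight pairs of ten; among the 105 pairs with a called gap in the gas phase the order is the same in the conductor-like model of acetonitrile for 99, the other way round for none and too close to call for 6; this pair is among those counted.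

With a further pair of the class in view, the gap in the gas phase stands for the gap in the conductor-like model of acetonitrile, give or take 1.4 kcal/mol in eight cases of ten; a barrier by itself moves by 0.6 kcal/mol in the median, no further than a gap (0.6 kcal/mol); what is counted is what the change of medium does to a pair's gap, not the error of the continuum model.

Worked on this pair: a move of 1.1 kcal/mol, within the allowance of 1.4 kcal/mol; in the gas phase the two are too close to call; in the conductor-like model of acetonitrile the 3-methoxyphenyl member has the lower barrier.

How often such an estimate holds was counted on some computed cases of the class; for further cases it may hold less often.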